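At the reactant end of the path no bond has changed yet, so this is the moment to read the drawing the way you read a substrate when planning a reaction. The reaction as drawn is `C[S@:5]([CH2:1][CH:2]=[CH2:4])=[N:7]S(=O)(=O)c1ccc(F)cc1>>C[S:5][N:7](S(=O)(=O)c1ccc(F)cc1)[CH2:4][CH:2]=[CH2:1]`. On the left, S5 carries three groups: a methyl group, an allyl chain attached through its methylene carbon C1, and N7, which is drawn with a double bond to sulfur. N7 also holds a sulfonyl group, and that group carries a para-fluorophenyl ring. The allyl chain runs from C1 through C2 to the terminal carbon C4, and its double bond lies between C2 and C4.

As drawn, from left to right, this step is a [2,3] rearrangement of an allyl sulfilimine to an N-allyl sulfenamide.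

Compare the two sides of the arrow and the bookkeeping is short. On the right, the chain hangs from N7 through C4, and S5 keeps its methyl group and its link to N7. So C4-N7 forms and C1-S5 breaks. Within the chain the double bond has moved: C2-C1 rises to a double bond, and C4-C2 drops to a single bond. Outside the chain, S5-N7 also drops to a single bond. The sulfonyl group and its ring stand the same on both sides. The chain has in effect been turned end for end: the carbon that held sulfur is now the free alkene end, and the old alkene end now holds nitrogen.

The drawing leaves two things open for anyone planning this step: the timing of the two bond changes and the energy they cost. For the timing we track bonds, and by bond order is meant the Wiberg bond order in the IAO basis, by charge the IAO charge. For the cost, here the level is B3LYP-D3(BJ)/def2-SVP in the gas phase, energies are told in electronic energy and a barrier is measured from the minimum at the reactant end of the path, save where something else is named.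

The atoms to watch are C4 and N7 on one side, C1 and S5 on the other. Once 24% of the stretch of the path in which the bonds change lies behind, the electronic energy at B3LYP-D3(BJ)/def2-SVP in the gas phase has come to 12.1 kcal/mol above the minimum at the reactant end of the path; C4-N7 measures 2.65 Å (bond order 0.10), C1-S5 measures 2.15 Å (0.62).

Where does the transition state lie? The transition state comes at 45% of the stretch of the path in which the bonds change. The climb comes out as a barrier of 14.7 kcal/mol in electronic energy above the minimum at the reactant end of the path at B3LYP-D3(BJ)/def2-SVP in the gas phase. Beside it stands a barrier of 25.1 kcal/mol in electronic energy above the minimum at the reactant end of the path at ωB97M-V/def2-TZVP//B3LYP-D3(BJ)/def2-SVP in the gas phase.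

How far have the two bonds moved at that point? At the transition state the two forming and breaking bonds stand, on average, at 37% of their change in bond order; under 40% counts as early and over 60% as late, so it is early; the per cent of the stretch measures something else, the place on the way.

Do C1-S5 and C4-N7 change together or one after the other? Along the path C1-S5 changes before C4-N7. The path has a single stage.

Now look again at N7 and C4, and at S5 and C1. Once 98% of the stretch of the path in which the bonds change lies behind, the electronic energy at B3LYP-D3(BJ)/def2-SVP in the gas phase has come to 6.6 kcal/mol below the minimum at the reactant end of the path; C4-N7 measures 1.58 Å (bond order 0.89), C1-S5 measures 2.85 Å (0.04). The path goes on beyond the point at 98% of that stretch: the energy there is still 17.7 kcal/mol above the minimum at the product end of the path. The step carries a -24.3 kcal/mol reaction energy in electronic energy between the minima at the two ends of the path at B3LYP-D3(BJ)/def2-SVP in the gas phase. The def2-SVP basis is too small for the bonds of oxidised sulfur. With the geometries unchanged, a better level, ωB97M-V/def2-TZVP, gives this step a reaction energy of -16.8 kcal/mol.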